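Looking at `CCC[C:2](=[C:10]=[O:6])[C:3](C)=[O:4].FC(F)(F)[CH:5]=[O:8]>>CCC[C:2]1=[C:3](C)[O:4][C@@H:5](C(F)(F)F)[O:8][C:10]1=[O:6]`, which bonds have to be made and broken, and how high is the barrier?

Two bonds have to be made, O4-C5 and C10-O8, and none has to be broken outright: every atom of both molecules ends up in the one product, `CCCC1=C(C)O[C@@H](C(F)(F)F)OC1=O`. Now read the molecules one at a time. In `CCC[C:2](=[C:10]=[O:6])[C:3](C)=[O:4]`, C2 is doubly bonded to C10, and C10 is doubly bonded to O6, which is the ketene unit. C2 also carries a propyl chain and C3, the carbon of an acetyl group, whose carbonyl oxygen is O4. In `FC(F)(F)[CH:5]=[O:8]`, the carbonyl is C5 and O8, and C5 carries a hydrogen and the trifluoromethyl group. So each molecule brings an oxygen, O4 on one side and O8 on the other, and each brings a carbon for the other's oxygen to bond to: C5 for O4, C10 for O8. Those two new bonds link the molecules at both ends, and the drawn product has a six-membered ring of C2, C3, O4, C5, O8 and C10.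

The double bonds have to be redistributed around that ring. C5-O8 drops to a single bond. O4-C3 drops to a single bond too, and C2-C10 also drops to a single bond. C3-C2 rises to a double bond. C10 ends as a carbonyl carbon, bonded to O6, O8 and C2, and O6 stays outside the ring. C5 ends bonded to O4, O8, its hydrogen and the trifluoromethyl group, and it is drawn with a defined configuration. All of these changes belong to the same step, with one saddle point between the complex of the two molecules and the product. The height of that saddle point is the next question.

Each number in a solvent rests on single points at the gas-phase geometries, in electronic energy at B3LYP-D3(BJ)/def2-SVP, and is set against the gas phase; the barrier is counted from the complex of the two partners; up to 0.5 kcal/mol counts as about the same. The calculation gives a barrier of 9.7 kcal/mol in the gas phase. Acetonitrile lowers the barrier by 0.2 kcal/mol in the conductor-like model and lowers it by 0.5 kcal/mol in SMD: both count as about the same as in the gas phase. Toluene lowers the barrier by 0.1 kcal/mol in the conductor-like model and lowers it by 0.4 kcal/mol in SMD: both count as about the same as in the gas phase. Between the two solvents in the conductor-like model the barrier differs by 0.1 kcal/mol, which counts as about the same. By charge is meant the IAO charge. The labelled atoms are C2, C3, O4, C5, O6, O8 and C10 as drawn: O4-C5 and C10-O8 form among them, C3-C2 rises to a double bond, and O4-C3, C2-C10 and C5-O8 drop to single bonds. Signs aside, the labelled atoms bear about as much charge at the transition state as at the reactant end of the path. Take 100 steps computed alike whose labelled atoms bear about as much charge, signs aside, at the transition state: acetonitrile in the conductor-like model lowers the barrier in 46 of them, leaves it about the same in 36 and raises it in 18; this step is among the 36 with about the same barrier; in SMD acetonitrile leaves this step's barrier about the same.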